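Question: in `C[Si](C)(C)C/C=[C:2]1\[CH2:9][C:3](=O)[O:1]1>>C[Si](C)(C)CC=[C:2]=[O:1].O=[C:3]=[CH2:9]`, read from left to right, what becomes of the bonds C9-C2, C3-O1, C9-C3 and O1-C2, and what barrier does the calculation give for this step?

The step drawn here, read from left to right, is a [2+2] cycloreversion of a 4-alkylidene beta-lactone to two ketenes.

Two bonds break, C9-C2 and C3-O1. The bonds to be made are double bonds on links that exist already: C9-C3 rises to a double bond, and O1-C2 rises to a double bond. The reactant `C[Si](C)(C)C/C=[C:2]1\[CH2:9][C:3](=O)[O:1]1` holds a four-membered ring, which runs from O1 to C2, on to C9, on to C3 and back to O1. C2 lies in that ring and carries an exocyclic double bond to a carbon with one hydrogen. That carbon bears a methylene group, and the methylene group bears the trimethylsilyl group, which puts the silicon three bonds from C2. C9 is a methylene carbon with two hydrogens, joined to C2 and C3. C3 is the carbonyl carbon of the lactone, with its exocyclic oxygen, and it is joined to C9 and O1. O1 is the ring oxygen between C2 and C3. The two bonds that break lie opposite each other in the ring and share no atom, and the ring opens into two pairs of atoms, C2 with O1 and C3 with C9. In `C[Si](C)(C)CC=[C:2]=[O:1]`, C2 now bears double bonds to O1 and to the side-chain carbon, which keeps the silylated methylene group. In `[CH2:9]=[C:3]=O`, C3 now bears double bonds to C9 and to its own oxygen, and C9 is a methylene end.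

On geometries from B3LYP-D3(BJ)/def2-SVP throughout: electronic energies in the gas phase, with barriers from the reactant at its lowest located minimum. From B3LYP-D3(BJ)/def2-SVP to ωB97M-V/def2-TZVP this step's barrier goes from 50.9 kcal/mol to 52.9 kcal/mol: by +2.0 kcal/mol. Its class, 55 steps computed alike, has a median of +2.0 kcal/mol for that change, with eight of ten from +0.8 kcal/mol to +3.6 kcal/mol: this step lies inside that span. What to allow for on a next step of this class computed alike: 1.6 kcal/mol around the barrier at B3LYP-D3(BJ)/def2-SVP with the class's median added, as in eight of ten or more of these steps. For this step too the sum came within the allowance: 52.9 kcal/mol, 0.0 kcal/mol from its barrier at ωB97M-V/def2-TZVP; with nothing added the two barriers lie 2.0 kcal/mol apart; this step is one of the 55 steps counted.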